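Take what the drawing gives, and nothing beyond it. One reaction is `FC(F)(F)c1cccc([C@H:1]([CH:4]=[CH2:6])[S:9][C:2]#[N:8])c1>>FC(F)(F)c1cccc(/[CH:1]=[CH:4]/[CH2:6][N:8]=[C:2]=[S:9])c1`, the other `C1CCC([C@@H:1]([CH:4]=[CH2:6])[S:9][C:2]#[N:8])C1>>C1CCC(/[CH:1]=[CH:4]/[CH2:6][N:8]=[C:2]=[S:9])C1`. In both, C1 carries a hydrogen, the vinyl carbons C4 and C6, and S9 of the thiocyanate group. S9 is bonded to C2, and C2 is triple-bonded to N8. One member has a 3-(trifluoromethyl)phenyl group on C1, the other a cyclopentyl group, and nothing else differs. The varied group therefore sits directly on an atom that loses a bond: S9-C1 breaks while N8-C6 forms. C4-C6 drops to a single bond, C2-N8 drops to a double bond, and C1-C4 and S9-C2 rise to double bonds. At the transition state the reacting atoms form a ring of six atoms.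

What should a group on C1 do to such a step? From the structures one would expect some positive character on C1 at the transition state, along with growing double-bond character in C1-C4. The forecaster reasoned that an aryl group on C1 should stabilise both features through conjugation and by spreading the charge. The reactant was expected to get no comparable benefit. The trifluoromethyl group should blunt the charge part, but the forecaster judged that conjugation would remain the larger effect. A cyclopentyl group would offer weak donation to the charge and no conjugation with the forming double bond. The forecaster concluded that the aryl member would have the lower barrier and that the gap would be moderate.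

Unless something else is named, barriers are counted from the reactant at its lowest located minimum and given in electronic energy, in the gas phase, at ωB97M-V/def2-TZVP//B3LYP-D3(BJ)/def2-SVP. The blind forecast that the 3-(trifluoromethyl)phenyl member would have the lower barrier holds: the barrier in electronic energy above the reactant at its lowest located minimum at ωB97M-V/def2-TZVP//B3LYP-D3(BJ)/def2-SVP in the gas phase for the 3-(trifluoromethyl)phenyl member, 22.7 kcal/mol, is lower than that for the cyclopentyl member, 24.8 kcal/mol. How wide is the gap? The barrier in electronic energy above the reactant at its lowest located minimum at ωB97M-V/def2-TZVP//B3LYP-D3(BJ)/def2-SVP in the gas phase of the 3-(trifluoromethyl)phenyl member lies 2.1 kcal/mol below that of the cyclopentyl member. The blind forecast of 2.5 kcal/mol for the gap by which the 3-(trifluoromethyl)phenyl member would lie below the other, both barriers taken in electronic energy above the reactant at its lowest located minimum at ωB97M-V/def2-TZVP//B3LYP-D3(BJ)/def2-SVP in the gas phase, came out 0.4 kcal/mol too large, which counts as a hit. A careful reader will ask how much hangs on the method. The barrier in electronic energy above the reactant at its lowest located minimum at B3LYP-D3(BJ)/def2-SVP in the gas phase for the cyclopentyl member, 16.3 kcal/mol, is higher than that for the 3-(trifluoromethyl)phenyl member, 12.5 kcal/mol.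

Energies alone leave the saddle points unseen, and those have to be examined bond by bond. Charges are IAO charges and bond orders are Wiberg bond orders in the IAO basis, at B3LYP-D3(BJ)/def2-SVP. Start with S9-C1, the bond on the changed atom, and with the charges on the atoms around the ring. The two members are about the same in the S9-C1 distance, the charge on N8, the charge on S9 and the charge on C6, all at the transition state. Then comes N8-C6, at the other end of the ring: N8-C6 at the transition state of the cyclopentyl member, 2.18 Å, is shorter than that bond at the transition state of the 3-(trifluoromethyl)phenyl member, 2.24 Å. Which of the two bonds has come further in each member? At the transition state of the cyclopentyl member, S9-C1 is further along than N8-C6, and S9-C1 is further along than N8-C6 at the transition state of the 3-(trifluoromethyl)phenyl member. Where on the path do these structures stand? The transition state is central in both members. What sits on C1 itself, the atom that carries the varied group? The charge on C1 at the transition state of the cyclopentyl member, -0.03 e, is more positive than that at the transition state of the 3-(trifluoromethyl)phenyl member, -0.06 e. And where does the step end? The reaction energy in electronic energy between the reactant and the product, each at its lowest located minimum at ωB97M-V/def2-TZVP//B3LYP-D3(BJ)/def2-SVP in the gas phase for the 3-(trifluoromethyl)phenyl member, -8.1 kcal/mol, is lower than that for the cyclopentyl member, -4.4 kcal/mol.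

Which way does the N8-C6 distance at the transition state go with the barrier in this pair?

In this pair the lower barrier in electronic energy above the reactant at its lowest located minimum at ωB97M-V/def2-TZVP//B3LYP-D3(BJ)/def2-SVP in the gas phase goes with the longer N8-C6 distance at the transition state.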